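`[H]/N=C\[CH:3]=[N:1]\[H].[H]/N=[CH:8]\[NH2:6]`

Start with what is drawn. One partner has two imine groups on neighbouring carbons: C3 carries one hydrogen and a double bond to N1, N1 carries one hydrogen, and the second imine carbon sits next to C3. The other partner has a single carbon, C8, which carries H8, an imine nitrogen and the amino nitrogen N6. N6 carries H6 and one further hydrogen. The reaction as drawn is `[H]/N=C\[CH:3]=[N:1]\[H].[H]/N=[CH:8]\[NH2:6]>>[H]/N=C\[CH2:3][NH2:1].N=[C:8]=[NH:6]`.

Read across the arrow, H8 moves from C8 to C3 and H6 moves from N6 to N1. H8-C3 and H6-N1 form, while C8-H8 and N6-H6 break. C3-N1 drops to a single bond and N6-C8 rises to a double bond. The six atoms C3, N1, H6, N6, C8 and H8 make up the ring at the transition state.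

The forecaster reasoned that the protic H6 would move easily to the basic nitrogen N1. It expected H8 to leave a strong carbon-hydrogen bond as a hydride-like unit bound for C3. H6-N1 should therefore change before H8-C3. The forecaster reasoned that the cumulated carbon C8 of the second product would offer a weak driving force, and that the lagging C8-H8 cleavage should set the barrier. The transition state should then sit near the middle of the path. It expected the uneven transfers to give a path in two stages.

Now the calculation. Unless something else is named, an energy here is an electronic energy at B3LYP-D3(BJ)/def2-SVP in the gas phase, and a barrier is counted from the complex of the two partners. Charges are IAO charges and bond orders are Wiberg bond orders in the IAO basis.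

Where does the transition state lie? The transition state lies at 44% of the stretch of the path in which the bonds change. On its position, the blind forecast that the transition state would be central holds: judged by how far the bond changes have come, the transition state is central.

The climb to that saddle point comes out as a 45.3 kcal/mol barrier in electronic energy above the complex of the two partners at B3LYP-D3(BJ)/def2-SVP in the gas phase. Beside it stands a 51.2 kcal/mol barrier in electronic energy above the complex of the two partners at ωB97M-V/def2-TZVP//B3LYP-D3(BJ)/def2-SVP in the gas phase. The blind forecast of 36.0 kcal/mol for the barrier in electronic energy above the complex of the two partners at B3LYP-D3(BJ)/def2-SVP in the gas phase was 9.3 kcal/mol too low.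

Look at H8 and H6 next. 51% into the stretch of the path in which the bonds change, the electronic energy at B3LYP-D3(BJ)/def2-SVP in the gas phase stands at 44.2 kcal/mol above the complex of the two partners; H8-C3 is 1.37 Å long (bond order 0.48), H6-N1 is 1.09 Å long (0.69), C8-H8 is 1.37 Å long (0.41), N6-H6 is 1.56 Å long (0.22).

Do the bonds change together or one after the other? The blind forecast that the path would run in two stages does not hold: along the path the bonds change in one stage. The forecast that H6-N1 would change before H8-C3 along the path has the numbers leaning in its favour: they put H6-N1 ahead, though not by enough on every measure for a firm call. For the bonds at H6, H6-N1 reaches half of its change at 38% of the stretch of the path in which the bonds change, and N6-H6 reaches half of its change at 38% of that stretch. For the bonds at H8, H8-C3 reaches half of its change at 50% of that stretch, and C8-H8 reaches half of its change at 48% of that stretch.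

Now H8 and H6 once more. 100% into the stretch of the path in which the bonds change, the electronic energy at B3LYP-D3(BJ)/def2-SVP in the gas phase stands at 17.1 kcal/mol above the complex of the two partners; H8-C3 is 1.13 Å long (bond order 0.88), H6-N1 is 1.02 Å long (0.86), C8-H8 is 1.95 Å long (0.04), N6-H6 is 1.83 Å long (0.07).

The point at 100% of that stretch is not the path's end: its energy stands 21.4 kcal/mol above the minimum at the product end of the path. The calculation gives a reaction energy in electronic energy between the minima at the two ends of the path at B3LYP-D3(BJ)/def2-SVP in the gas phase that comes to -4.3 kcal/mol.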